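`CC[C:6]1=[CH:5][CH:7]=[CH:8]C1.N#C[CH:2]=[CH2:4]`

Two bonds have to be made: C6-C2 forms and C8-C4 forms. No bond of the drawn structures breaks outright. C6-C5 drops to a single bond, C7-C8 drops to a single bond and C2-C4 drops to a single bond, while C5-C7 rises to a double bond.

Which molecules bring these atoms? The diene `CC[C:6]1=[CH:5][CH:7]=[CH:8]C1` holds C6, C5, C7 and C8 in a ring of five atoms, and C6 bears the ethyl group. The alkene `[CH2:4]=[CH:2]C#N` holds C2 and C4, and C2 bears the cyano group. The product is `CC[C@:6]12[CH:5]=[CH:7][C@H:8]([CH2:4][C@@H:2]1C#N)C2`, in which C6 and C2, both substituted, are neighbours.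

What does the saddle point look like? There the reacting atoms form a ring of six atoms, and the shape is endo. Its geometry, like those of the minima on both sides, was optimised at B3LYP-D3(BJ)/def2-SVP in the gas phase. Every other level named below is a single point on those geometries.

How high is the barrier, and how does its value depend on the level chosen? One convention comes before any energy: what follows is electronic energy at B3LYP-D3(BJ)/def2-SVP in the gas phase wherever nothing else is named, with each barrier counted from the separated molecules.

What does a change of level within the same family of names do? Here in electronic energy in the gas phase, the change from B3LYP-D3(BJ)/def2-SVP to B3LYP/6-31G(d)//B3LYP-D3(BJ)/def2-SVP raises the barrier, counted from the separated molecules, by 8.9 kcal/mol.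

And the next name on a basis set that stays the same? For this saddle point, in electronic energy in the gas phase, the change from B3LYP-D3(BJ)/def2-SVP to PBE0-D3(BJ)/def2-SVP//B3LYP-D3(BJ)/def2-SVP lowers the barrier, counted from the separated molecules, by 2.5 kcal/mol.

What of the two levels that share one name and differ in basis set? For one of them, in electronic energy in the gas phase, the change from B3LYP-D3(BJ)/def2-SVP to M06-2X/6-311+G(d,p)//B3LYP-D3(BJ)/def2-SVP raises the barrier, counted from the separated molecules, by 3.0 kcal/mol. For the other, in electronic energy in the gas phase, the change from B3LYP-D3(BJ)/def2-SVP to M06-2X/def2-TZVP//B3LYP-D3(BJ)/def2-SVP raises the barrier, counted from the separated molecules, by 5.1 kcal/mol.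

One level remains. For it, in electronic energy in the gas phase, the change from B3LYP-D3(BJ)/def2-SVP to ωB97M-V/def2-TZVP//B3LYP-D3(BJ)/def2-SVP raises the barrier, counted from the separated molecules, by 5.3 kcal/mol.

Which barriers stand behind these shifts? Set side by side, on the geometries optimised at B3LYP-D3(BJ)/def2-SVP, the saddle point's and those of the minima on both sides, the barrier in electronic energy above the separated molecules in the gas phase comes to 7.4 kcal/mol at B3LYP-D3(BJ)/def2-SVP, 16.3 kcal/mol at B3LYP/6-31G(d), 10.4 kcal/mol at M06-2X/6-311+G(d,p), 12.5 kcal/mol at M06-2X/def2-TZVP, 4.9 kcal/mol at PBE0-D3(BJ)/def2-SVP and 12.8 kcal/mol at ωB97M-V/def2-TZVP.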